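Take the reaction as drawn, `CC(=O)[N-:1]/[N+:5](C)=[N:4]/C.C=CC[CH:9]=[CH2:8]>>C=CC[C@@H:9]1[N:4](C)[N:5](C)[N:1](C(C)=O)[CH2:8]1`, and read off which groups sit on the reacting atoms. The step drawn here, read from left to right, is a 1,3-dipolar cycloaddition of an azimine to an alkene. What does the azimine `CC(=O)[N-:1]/[N+:5](C)=[N:4]/C` carry? Its three nitrogens form a chain. N1 at one end bears an acetyl group and the formal negative charge; N5 in the middle bears a methyl group and the formal positive charge; N4 at the other end bears a methyl group and is joined to N5 by a double bond. And the alkene `C=CC[CH:9]=[CH2:8]`? You see a chain of five carbons with a double bond at each end. The reacting double bond joins C8, a terminal methylene carbon, to C9, which bears one hydrogen and the allyl group. Which bonds change? N4-C9 forms and N1-C8 forms. The N4-N5 bond drops to a single bond, and the C9-C8 bond drops to a single bond too. The product `C=CC[C@H:9]1[CH2:8][N:1](C(C)=O)[N:5](C)[N:4]1C` has a five-membered ring of three nitrogens and two carbons, with C9 drawn as a stereocentre. The barriers told here are electronic energies, all at B3LYP-D3(BJ)/def2-SVP; every structure stays as optimised in the gas phase; a solvent model changes the energy alone; as its zero a barrier has the separated molecules. In the gas phase this step's barrier is 2.3 kcal/mol; in a conductor-like polarizable continuum model of acetonitrile it is 5.3 kcal/mol: the change of medium shifts the barrier by +3.0 kcal/mol. Across the 203 steps counted in this class, the shifts centre on a median of +4.1 kcal/mol, with eight of ten inside +1.7 kcal/mol to +6.3 kcal/mol; this step is one of the counted; it lies within that span. Where a further step of this class comes in, its barrier in the gas phase plus 4.1 kcal/mol stands for the one in the conductor-like model of acetonitrile; the margin that goes with the estimate is 2.4 kcal/mol (so far does the span reach from its median); the margin tells how well the one medium's barrier can stand in for the other's, nothing on the continuum model's accuracy; at 2.4 kcal/mol the margin is over half of the median's 4.1 kcal/mol: the rule says which way the barrier shifts rather than how far. Taking this step as the case, 2.3 kcal/mol plus 4.1 kcal/mol is 6.4 kcal/mol; in the conductor-like model of acetonitrile the calculation finds 5.3 kcal/mol; the gap, 1.1 kcal/mol, lies inside the margin; with nothing added the gap would be 3.0 kcal/mol.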